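On seeing `[H]/N=[CH:5]/N` and `[H]/N=[CH:6]\[N:7](C)O` side by side, the forecaster thought of a four-centre exchange between two closed-shell molecules. As drawn, the hydrogen H5 sits on C5 in one reactant, and N7, which bears a methyl group and a hydroxyl group, sits on C6 in the other. In the products `[H]/N=[C:5](/N)[N:7](C)O` and `[CH2:6]=N` the two have changed places. N7-C5 forms and C6-H5 forms, while C5-H5 breaks and N7-C6 breaks. The four reacting atoms make up a ring of four atoms at the transition state.

The forecaster reasoned that such a swap through a small ring would have no good orbital support. It reasoned that the bond from C5 to H5 should be strong and non-acidic, and that the bond from N7 to C6 should carry some double-bond character. A very high barrier was therefore expected. The forecaster argued that some relief could come from the lone pair on N7, which might attack C5 as an electrophilic carbon. The hydrogen would then take on hydride character toward C6. The forecaster thought that the amino group on C5 would steady positive charge there, and that the imine nitrogen next to C6 could take up electron density. These helps should bring the barrier under the value expected for an unassisted exchange. The forecaster judged that the two sides would lie close in energy, and it reasoned that a central transition state should result. The hydrogen was expected to sit roughly between the two carbons, with its old bond to C5 stretched. The forecaster pictured N7 bridging both carbons through its lone pair, so that its new bond to C5 should be partly made and fairly tight.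

The energies are electronic energies at B3LYP-D3/TZVP in the gas phase, each side as the set optimised it, each molecule on its own: the energies and the saddle point come from the RGD1 data set, which assigned the saddle point to this reaction with a trained classifier and reports no path followed from it at a DFT level. Ours are the bond orders (Wiberg, IAO basis) and the IAO charges, at B3LYP-D3(BJ)/def2-SVP on the set's geometries.

The geometry of the four-membered ring comes before the energies. For the new bond from nitrogen the optimised saddle point has an N7-C5 distance of 1.71 Å at the transition state; the forecast of 1.65 Å for N7-C5 is 0.06 Å shorter than the calculated value and counts as a hit. The old bond to hydrogen shows a C5-H5 distance of 1.49 Å. On that stretch, the forecast of 1.40 Å for C5-H5 is 0.09 Å shorter than the calculated value and counts as a hit. The other two sides of the ring are given by a C6-H5 distance of 1.46 Å and an N7-C6 distance of 1.56 Å. The bond orders describe the same picture in another measure: the bond order of C6-H5 at the transition state, 0.40, is smaller than that of N7-C5, 0.60, and the bond order of N7-C6 at the transition state, 0.80, is larger than that of C5-H5, 0.36. Expressed as shares of the change between reactants and products, C5-H5 has made 61% of its change in bond order at the transition state, and N7-C6 has made 30% of its change in bond order. C5-H5 is further along than N7-C6 at the transition state. For the two forming bonds, N7-C5 has made 56% of its change in bond order at the transition state, and C6-H5 has made 42% of its change in bond order. Over the whole ring, on average the four forming and breaking bonds stand at 47% of their change in bond order. The blind forecast that the transition state would be central holds: the saddle point is central.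

The energies come next. Between the two sides the calculation finds a reaction energy that comes to 4.3 kcal/mol. At this level, for the separate molecules, that is somewhat more uphill than the forecaster's guess that the two sides would lie close in energy. The back reaction has a 72.8 kcal/mol reverse barrier above the separate products. In the forward direction the computed saddle point corresponds to a barrier above the separate reactants that comes to 77.1 kcal/mol. Regarding this height, the blind forecast of 85.0 kcal/mol for the barrier lies 7.9 kcal/mol over the calculated value.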